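`CCC(=O)[C:4]1=[CH:7][O:8][C:5]1(C)C>>CCC(=O)[C:4]([CH:7]=[O:8])=[C:5](C)C`

`CC(=O)O[C:4]1=[CH:7][O:8][C:5]1(C)C>>CC(=O)O[C:4]([CH:7]=[O:8])=[C:5](C)C`

Each of the two reactions drawn here, read from left to right, is a four-electron ring opening of a 2H-oxete.

The single change between the two structures is the group on C4: the propanoyl member has a propanoyl group there, bonded through its ketone carbon, and the acetoxy member has an acetoxy group, bonded through its ester oxygen. Each starting molecule is a four-membered ring of three carbons and one oxygen, with one double bond in the ring. Going round it, C4 is double-bonded to C7, C7 carries one hydrogen and is bonded to O8, O8 is bonded to C5, and C5, which bears two methyl groups, closes the ring back to C4. In both members the bond that breaks is O8-C5, and no new bond forms between separate atoms. O8-C7 rises to a double bond, C4-C5 rises to a double bond, and C7-C4 drops to a single bond. The changed group sits next to C5, whose bond to O8 breaks; C4 itself is no end of that bond. Each product is an open chain: C7 and O8 are now an aldehyde group on C4, and C4 is double-bonded to C5, which still bears its two methyl groups. The propanoyl member's product keeps its ketone on C4, and the acetoxy member's product keeps its ester on C4.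

The barriers are told at B3LYP-D3(BJ)/def2-SVP, in the gas phase, all of them; no lower barrier is named where the two lie within 1.0 kcal/mol; no structure is optimised anew for the other kind of energy: geometries and harmonic frequencies are those of B3LYP-D3(BJ)/def2-SVP; a barrier means, for both members, the height above the reactant at its lowest located minimum; a free energy here means 298.15 K and an ideal gas at 1 atm for every molecule.

In electronic energy the barrier is 19.7 kcal/mol for the propanoyl member and 23.7 kcal/mol for the acetoxy member, a gap of 4.0 kcal/mol with the propanoyl member as the lower.

The barriers in free energy are 17.6 kcal/mol for the propanoyl member and 21.3 kcal/mol for the acetoxy member; the gap is 3.7 kcal/mol, and the lower barrier is the propanoyl member's.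

The propanoyl member's barrier moves by -2.1 kcal/mol from electronic energy to free energy, the acetoxy member's by -2.4 kcal/mol; the gap between the two, counted as the acetoxy member's barrier less the propanoyl member's, changes from +4.0 kcal/mol to +3.7 kcal/mol, by 0.3 kcal/mol.

Over 368 counted pairs, made of 264 reactions of this class, barriers move by 1.9 kcal/mol in the median, gaps by 0.4 kcal/mol, each taken without its sign; in eight of ten pairs the gap moves by 1.0 kcal/mol at most; 296 of the pairs have a gap that is called in electronic energy: in free energy the order is kept in 282 of these, turned round in none and too close to call in 14; the count holds this pair too.

Where a further pair of the class comes in, the estimate of the gap in free energy is the gap in electronic energy, to within 1.0 kcal/mol in eight cases of ten; a barrier by itself moves by 1.9 kcal/mol in the median, at least twice as far as a gap (0.4 kcal/mol); how true the harmonic treatment is lies outside these numbers.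

The gap of this pair moves by 0.3 kcal/mol, which lies within the 1.0 kcal/mol of eight in ten; the order of the two holds, with the propanoyl member the lower in electronic energy as in free energy.

How often such an estimate holds was counted on some computed cases of the class; for further cases it may hold less often.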